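Which bonds change in the step `CO[C-:7]([CH:6]=[CH2:1])[N+:5](C)=[CH2:9]>>CO[C:7]1=[CH:6][CH2:1][CH2:9][N:5]1C`, and what does the calculation give for its barrier? The step drawn here, read from left to right, is a 1,5-electrocyclisation of a C-vinyl azomethine ylide. In the open-chain reactant, C7 bears a methoxy group and the formal negative charge, and it is bonded both to N5 and to C6 of a vinyl group whose terminal methylene carbon is C1. N5 bears a methyl group and the formal positive charge, and it is double-bonded to the methylene carbon C9. The new bond is C9-C1. C6-C1 drops to a single bond, N5-C9 drops to a single bond, and C7-C6 rises to a double bond. The product carries no formal charge, and its five-membered ring consists of N5, C7, C6, C1 and C9. The structures are the gas-phase ones throughout, and a solvent model is laid on them in single-point calculations; a barrier is counted from the reactant at its lowest located minimum; the barriers told here are electronic energies, all at B3LYP-D3(BJ)/def2-SVP. For this step a barrier of 11.0 kcal/mol in a conductor-like polarizable continuum model of acetonitrile stands beside one of 10.4 kcal/mol in the SMD (solvation model based on density) continuum model of acetonitrile: the change of model shifts the barrier by -0.6 kcal/mol. Taking the 169 counted steps of the class together, the same change of model shifts the barrier by -0.5 kcal/mol in the median, and by -0.6 kcal/mol to -0.3 kcal/mol in eight of ten; this step, itself counted, lies at the lower edge of that span. Should a further step of the class come up, take 0.5 kcal/mol off the value in the conductor-like model of acetonitrile, and the result estimates that step's barrier in the SMD model of acetonitrile; that estimate has a margin of 0.2 kcal/mol, the span's greatest distance from the median; the margin is on the shift alone, not on how true either model is. For the step at hand, 11.0 kcal/mol less 0.5 kcal/mol gives 10.5 kcal/mol; computed in the SMD model of acetonitrile, the barrier is 10.4 kcal/mol; the two lie 0.1 kcal/mol apart, inside the margin; had nothing been taken off, 0.6 kcal/mol would lie between the two.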